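Begin at the reactant end of the path, before any bond has started to change, with the reaction as drawn: `CCC/[C:6](C)=[S+:9]/[O-:3].c1cc([C:1]#[CH:8])co1>>CCC[C@@:6]1(C)[S:9][O:3][C:1](c2ccoc2)=[CH:8]1`. The step drawn here, read from left to right, is a 1,3-dipolar cycloaddition of a sulfine (a thiocarbonyl oxide) to an alkyne.

What do you have in front of you? On the left stands the sulfine `CCC/[C:6](C)=[S+:9]/[O-:3]`. Its middle atom is S9, with a double bond to C6 and a single bond to O3. S9 carries a formal plus charge and O3 a formal minus charge. Now look at what sits on C6: a methyl group and a propyl group, and C6 bears no hydrogen.

Beside it stands the alkyne `[CH:8]#[C:1]c1ccoc1`, with a triple bond between C1 and C8. What sits on each end? C8 carries one hydrogen. C1 carries a furan ring. You can locate the point of attachment yourself: one ring carbon lies between the carbon bonded to C1 and the ring oxygen.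

Which atoms meet? Two bonds form, C6-C8 and O3-C1. Read that against the substituents. The carbon with the methyl and propyl groups meets the alkyne end with the hydrogen, and the oxygen of the sulfine meets the alkyne carbon with the furan ring.

What becomes of the multiple bonds? C6-S9 drops to a single bond. C8-C1, a triple bond on the left, is a double bond on the right. The sulfur-oxygen link is drawn as a single bond on both sides, and the formal charges on S9 and O3 are gone from the product. As drawn, nothing breaks outright.

At the saddle point, the reacting atoms C6, C8, C1, O3 and S9 form a ring of five atoms.

Now go to the far end of the path, the product `CCC[C@:6]1(C)[CH:8]=[C:1](c2ccoc2)[O:3][S:9]1`. There C6 carries the methyl group, the propyl group, S9 and C8, and it is a stereocentre, drawn with one configuration. C8 keeps its hydrogen, and C1 keeps its furan ring.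

A bond's progress is the share made of its change in Wiberg bond order from end to end of the path; the energies, electronic, in the gas phase, at B3LYP-D3(BJ)/def2-SVP, count from the complex of the two partners. This step's barrier is 21.8 kcal/mol and its reaction energy -49.3 kcal/mol. The saddle point in numbers: C6-C8 2.04 Å (bond order 0.44) and O3-C1 2.44 Å (bond order 0.21). At the saddle point the two forming bonds have come 32% of their way on the mean; its class, 405 steps computed alike, has a median of 30%, with eight of ten from 28% to 31%: this step lies at the upper edge of that span, within a point of its end. Up to a reaction energy of -57.5 kcal/mol, their median, these steps make up the more downhill half, with saddle points at a median of 29%; the other half at 30%: within a point of each other: in this class the two halves do not part; this step is of the less downhill half. From class to class: of the 87 classes computed alike, the third whose median reaction energies are the most downhill (-107.9 kcal/mol to -31.5 kcal/mol) has its classes' saddle points at a median of 27%, the middle third 39%, the third at the uphill end (-9.5 kcal/mol to +39.7 kcal/mol) 51%; this step's class, at -57.5 kcal/mol, is of the first third; for related steps textbooks know this direction, the more downhill the earlier the saddle point, as the Hammond postulate. A next step of this step's class has 2 points to allow for around the class's median: eight of ten or more of its steps keep within that. A basis as small as def2-SVP describes oxidised sulfur poorly. On the same geometries the more reliable ωB97M-V/def2-TZVP gives this step a barrier of 29.6 kcal/mol and a reaction energy of -41.5 kcal/mol. At ωB97M-V/def2-TZVP the median reaction energy for this step's class would be about -50 kcal/mol in place of -57.5 kcal/mol.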